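The bonds that have to be made and broken can be read off `C[Si](C)(C)O[C:7]1=[C:5](C)[CH2:3][S:1](=O)(=O)[CH2:9]1>>C[Si](C)(C)O[C:7]([C:5](C)=[CH2:3])=[CH2:9].O=[S:1]=O`. C9-S1 and C3-S1 break, and these are the two bonds lost outright. No bond forms between atoms that were apart. The remaining changes lie in the carbon chain: C9-C7 rises to a double bond, C5-C3 rises to a double bond, and C7-C5 drops to a single bond.

What does the starting ring hold? `C[C:5]1=[C:7](O[Si](C)(C)C)[CH2:9][S:1](=O)(=O)[CH2:3]1` is a five-membered ring of S1, C3, C5, C7 and C9. S1 carries two doubly bonded oxygens and is bonded to the two methylene carbons C3 and C9. C5 and C7 share the one double bond of the ring. C5 bears a methyl group, and C7 bears the trimethylsilyloxy group through its oxygen.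

What leaves the ring? S1 keeps both of its oxygens and departs as `O=S=O`, sulfur dioxide. The methyl group and the trimethylsilyloxy group stay on their carbons, and the silicon-oxygen bond stands as drawn on both sides of the arrow.

What remains of the four ring carbons? They make one open chain, running C9, C7, C5, C3, in the diene `C[Si](C)(C)O[C:7]([C:5](C)=[CH2:3])=[CH2:9]`. C9 and C3 are its two methylene ends. C7 and C5, the pair that shared the double bond of the ring, are now joined by the single bond between the two double bonds. The oxygen group stands on C7 and the methyl group on C5, each on an inner carbon of the chain.

How high is the barrier to this change?

Energies are electronic, at B3LYP-D3(BJ)/def2-SVP; the barrier is counted from the minimum at the reactant end of the path; each number in a solvent rests on single points at the gas-phase geometries and is set against the gas phase; 0.5 kcal/mol or less counts as about the same. The calculation finds a barrier of 19.0 kcal/mol in the gas phase for this step. In acetonitrile the conductor-like model raises the barrier by 0.3 kcal/mol and SMD raises it by 0.6 kcal/mol: the first counts as about the same as in the gas phase. In toluene the conductor-like model raises the barrier by 0.3 kcal/mol and SMD raises it by 0.5 kcal/mol: both count as about the same as in the gas phase. Between the two solvents in the conductor-like model the barrier differs by 0.0 kcal/mol, which counts as about the same.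

The charges are IAO charges. The labelled atoms are S1 and the four ring carbons C3, C5, C7 and C9; at them C9-S1 and C3-S1 break, C9-C7 and C5-C3 rise to double bonds, and C7-C5 drops to a single bond. At the transition state the labelled atoms bear 0.52 e less charge, signs aside, than at the reactant end of the path. Of every 100 steps computed alike whose labelled atoms bear over 0.10 e less charge, signs aside, at the transition state, acetonitrile in the conductor-like model lowers the barrier in 31, leaves it about the same in 36 and raises it in 33: this step is one of the 36 with about the same barrier; in SMD acetonitrile raises this step's barrier. With the geometries unchanged, a better level, ωB97M-V/def2-TZVP, gives this step a gas-phase barrier of 33.0 kcal/mol.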